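`O=[C:7]1[CH:1]=[C:2](C2CC2)[C@H:3]1F`

Start with what hangs on the ring. C3 carries the fluorine and one hydrogen, and it is bonded to the carbonyl carbon C7 and to C2. C2 carries the cyclopropyl group. C1 has one hydrogen and links C2 to C7, and these four carbons make a four-membered ring with a double bond between C1 and C2.

The two starting structures are `O=[C:7]1[CH:1]=[C:2](C2CC2)[C@H:3]1F` and `O=[C:7]1[CH:1]=[C:2](C2CC2)[C@@H:3]1F`. They differ in the drawn handedness at C3 and nowhere else. They are mirror images, and either enantiomer can take either of the two paths that follow.

The E-alkene path runs `O=[C:7]1[CH:1]=[C:2](C2CC2)[C@H:3]1F>>O=[C:7]=[CH:1]/[C:2](C1CC1)=[CH:3]/F`, and the Z-alkene path runs `O=[C:7]1[CH:1]=[C:2](C2CC2)[C@@H:3]1F>>O=[C:7]=[CH:1]/[C:2](C1CC1)=[CH:3]\F`. Both paths change the same bonds. C7-C3 breaks, C7-C1 rises to a double bond, C2-C3 rises to a double bond and C1-C2 drops to a single bond. C7 ends up double-bonded to both the oxygen and C1. In both products C3 keeps its fluorine and its hydrogen, C2 keeps the cyclopropyl group, the four-membered ring is gone and the three-membered ring stays. The cyclopropyl ring takes no part in any of the listed bond changes. What separates the paths is the name of the product: E-alkene on one, Z-alkene on the other.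

From the structures alone, the forecaster reasoned that the direction in which C3 turns would be the one thing that differs. The forecaster pictured the fluorine turning outward on the E-alkene path. The forecaster pictured it turning inward, toward C7, on the Z-alkene path. The forecaster reasoned that a filled lone pair on an inward fluorine would be pushed into the region of the breaking bond. The forecaster thought that this would be a repulsive four-electron interaction, and that turning outward would avoid it. The forecaster argued that the carbon-fluorine antibonding orbital would mix favourably with the developing system on the outward turn. The forecaster reasoned that the oxygen on C7 would add to the penalty for a fluorine turning toward it. The cyclopropyl group was expected to act on both paths about equally. The forecaster expected that the E-alkene path would have the lower barrier. The forecaster also guessed a size for the gap between the two barriers.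

Unless something else is named, an energy here is an electronic energy at ωB97M-V/def2-TZVP on geometries from B3LYP-D3(BJ)/def2-SVP in the gas phase, and a barrier is counted from the reactant at its lowest located minimum. On the sign of the gap, the blind forecast that the E-alkene path would have the lower barrier holds: the barrier in electronic energy above the reactant at its lowest located minimum at ωB97M-V/def2-TZVP//B3LYP-D3(BJ)/def2-SVP in the gas phase on the E-alkene path, 25.1 kcal/mol, is lower than that on the Z-alkene path, 37.3 kcal/mol. The blind forecast of 5.0 kcal/mol for the gap by which the E-alkene path would lie below the other, both barriers taken in electronic energy above the reactant at its lowest located minimum at ωB97M-V/def2-TZVP//B3LYP-D3(BJ)/def2-SVP in the gas phase, came out 7.2 kcal/mol too small.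

Side by side in the calculation, the barrier in electronic energy above the reactant at its lowest located minimum at ωB97M-V/def2-TZVP//B3LYP-D3(BJ)/def2-SVP in the gas phase of the Z-alkene path lies 12.2 kcal/mol above that of the E-alkene path. The E-alkene path is favoured over the Z-alkene path, of the paths computed.

Now the transition states themselves. Bond orders are Wiberg bond orders in the IAO basis and charges are IAO charges, at B3LYP-D3(BJ)/def2-SVP. As for where each saddle point stands along its path, the transition state is central in both paths. Around the breaking bond, the two paths are about the same in the C7-C3 distance and the charge on C3, all at the transition state.

The atom to look at next is C7, the carbon that ends up with two double bonds. The charge on C7 at the E-alkene transition state, 0.37 e, is more negative than that at the Z-alkene transition state, 0.40 e.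

Turning from the saddle points to the two ends of each path, the reaction energy in electronic energy between the separate, relaxed molecules of the two sides at ωB97M-V/def2-TZVP//B3LYP-D3(BJ)/def2-SVP in the gas phase on the Z-alkene path, -0.9 kcal/mol, is lower than that on the E-alkene path, 1.4 kcal/mol.

One more look at the barriers, this time at the level of the geometries: the barrier in electronic energy above the reactant at its lowest located minimum at B3LYP-D3(BJ)/def2-SVP in the gas phase on the E-alkene path, 21.3 kcal/mol, is lower than that on the Z-alkene path, 33.7 kcal/mol.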